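Let us put on the board what the forecaster could see, and what not. It saw the drawn structures, the list of bonds that change, the level and the medium; it saw no number from the calculation. The reaction is `N[C:2](N)([N:7]=O)[CH2:9][CH3:8]>>N[C:2](N)=[CH2:9].O=[N:7][CH3:8]`. In the reactant `[CH3:8][CH2:9][C:2](N)(N)[N:7]=O`, the carbon C2 carries two amino groups, the nitroso nitrogen N7 and the methylene carbon C9, and C9 carries the methyl carbon C8. On the product side we have two molecules, `[CH2:9]=[C:2](N)N` and `[CH3:8][N:7]=O`. Between the two pictures, C2-N7 breaks and C9-C8 breaks, C8-N7 forms, and C2-C9 rises to a double bond. The four reacting atoms C2, N7, C8 and C9 make a ring of four atoms at the saddle point.

Now the forecast. The forecaster reasoned that a saturated carbon would have to be handed across a four-membered array, and it expected such a transfer to be costly. It argued that the two amino groups would support the developing double bond and any positive character on their carbon, so the cost should be eased. It thought the nitroso group would leave readily, and that its nitrogen would take up the methyl group more willingly as it gained negative character. From these two sides the forecaster concluded that the barrier should be high without being extreme.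

For the geometry, the forecaster reasoned that the bond to the nitroso nitrogen would break with assistance from charge, so it expected that bond to be the more stretched of the two. The carbon-carbon bond was thought to be an ordinary single bond attacked by a weak incoming nucleophile, and the forecaster expected a somewhat smaller stretch there. It pictured both breaking bonds as roughly half gone with the new bond only partly made, so it guessed a central transition state.

We turn to the calculation, geometry before energy. The saddle point shows 2.13 Å for C8-N7 and 2.24 Å for C9-C8 and 1.95 Å for C2-N7 at the transition state. The guess that C2-N7 would be the more stretched of the two breaking bonds does not hold: C9-C8 is the longer. Before we speak of bond orders we fix the terms: the charges are IAO charges and the bond orders are of Wiberg's kind, in the IAO basis, at B3LYP-D3(BJ)/def2-SVP on the data set's geometries. The calculation gives C8-N7 with a bond order of 0.43 at the transition state and C2-C9 with a bond order of 1.22. For the two breaking bonds, the bond order of C9-C8 at the transition state, 0.41, and that of C2-N7, 0.42, are about the same. On how far each has come: C8-N7 has made 41% of its change in bond order at the transition state, C9-C8 has made 60% of its change in bond order, and C2-N7 has made 55% of its change in bond order. Over the set, on average the three forming and breaking bonds stand at 52% of their change in bond order, and the calculation gives a synchronicity of 0.90 at the transition state. The charges across the ring are C8 with a charge of -0.43 e at the transition state, C9 with a charge of -0.28 e and C2 with a charge of 0.25 e.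

Now we need the energies, and a convention for them: unless something else is named, an energy here is an electronic energy at B3LYP-D3/TZVP in the gas phase, and a barrier is counted from the reactant as the data set optimised it on its own. The energies are the RGD1 data set's own, at B3LYP-D3/TZVP; the set assigned the saddle point to this reaction with a trained classifier and reports no path followed from it at a DFT level; bond orders and charges are ours, at B3LYP-D3(BJ)/def2-SVP on the data set's geometries. For the forward step the calculation gives a barrier of 65.2 kcal/mol in electronic energy at B3LYP-D3/TZVP in the gas phase (above the reactant as the data set optimised it on its own). For the balance of the two sides it gives a reaction energy of 19.0 kcal/mol in electronic energy at B3LYP-D3/TZVP in the gas phase (between the molecules of the two sides, each as the data set optimised it on its own). For the way back it gives a reverse barrier of 46.2 kcal/mol in electronic energy at B3LYP-D3/TZVP in the gas phase (above the separate products, each as the data set optimised it on its own).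

That leaves the guesses, which we take item by item. On the height: the blind forecast of 55.0 kcal/mol for the barrier in electronic energy at B3LYP-D3/TZVP in the gas phase (above the reactant as the data set optimised it on its own) came out 10.2 kcal/mol too low. On the carbon-carbon bond: the blind forecast of 2.00 Å for C9-C8 at the transition state came out 0.24 Å too short. On the bond to the nitroso nitrogen: the forecast of 2.10 Å for C2-N7 came out 0.15 Å too long, which counts as a hit. On the look of the saddle point: the blind forecast that the transition state would be central holds: the saddle point is central.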